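`O=[C:8]([N:2]=[N+:5]=[N-:7])[C:9]1(c2ccccc2Cl)CC1>>[N:7]#[N:5].O=[C:8]=[N:2][C:9]1(c2ccccc2Cl)CC1`

`O=[C:8]([N:2]=[N+:5]=[N-:7])[C:9]1(c2cc(F)cc(F)c2)CC1>>[N:7]#[N:5].O=[C:8]=[N:2][C:9]1(c2cc(F)cc(F)c2)CC1`

Taken from left to right as drawn, each of the two reactions is a Curtius rearrangement.

Same skeleton in the 2-chlorophenyl member and the 3,5-difluorophenyl member: the left-hand side is one molecule, an acyl azide, whose carbonyl carbon C8 carries the azide chain N2, N5, N7 and is bonded to C9, a carbon of a three-membered ring. The right-hand side of each reaction is two molecules: dinitrogen, made of N5 and N7, and an isocyanate, whose chain runs from oxygen through C8 and N2 to C9.

The bond changes are the same for both members. New on the right-hand side is the C9-N2 bond. Gone are C9-C8 and N2-N5. C8-N2, drawn single on the left, rises to a double bond, and N5-N7, drawn double on the left, rises to a triple bond.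

The one group that differs is the aryl group on C9: 2-chlorophenyl in one member, 3,5-difluorophenyl in the other. It is bonded to C9 on both sides, directly on an atom whose bonds change. Inside that group, the chlorine of the 2-chlorophenyl member stands on the ring carbon next to the one bonded to C9. The two fluorines of the 3,5-difluorophenyl member each stand one ring carbon beyond that position, on either side of the ring.

A reaction energy is, for both members, the difference between the separate, relaxed molecules of the two sides, left-hand side subtracted from right-hand side; the reaction energies compared come from the single level B3LYP-D3(BJ)/def2-SVP, for the gas phase; which member has the lower, that is the more negative, reaction energy is said only for differences above 1.0 kcal/mol; neither kind of energy has structures of its own: structures and harmonic frequencies are those of B3LYP-D3(BJ)/def2-SVP; free energy is meant at 298.15 K, with each molecule as an ideal gas at 1 atm; two product molecules have more free motion than the one reactant had, and only the free energy counts that gain of entropy.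

The 2-chlorophenyl member has a reaction energy of -40.4 kcal/mol in electronic energy, the 3,5-difluorophenyl member one of -40.6 kcal/mol; neither is named as the lower, since 0.2 kcal/mol is too close to call.

In free energy the reaction energy of the 2-chlorophenyl member is -53.4 kcal/mol and that of the 3,5-difluorophenyl member -54.7 kcal/mol: the 3,5-difluorophenyl member is lower in reaction energy by 1.3 kcal/mol.

Subtracting the 2-chlorophenyl member's reaction energy from the 3,5-difluorophenyl member's gives the energy of a formal exchange: the 3,5-difluorophenyl member's reaction forwards, the 2-chlorophenyl member's backwards.

On going from electronic energy to free energy the reaction energy of the 2-chlorophenyl member shifts by -13.0 kcal/mol, the one of the 3,5-difluorophenyl member by -14.1 kcal/mol: the difference goes from -0.2 kcal/mol to -1.3 kcal/mol, a change of 1.1 kcal/mol.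

In this class, where 297 pairs of 203 reactions are counted, signs aside, the median is 12.7 kcal/mol for a reaction energy's shift and 0.4 kcal/mol for a difference's change, and 0.8 kcal/mol bounds the change in eight pairs out of ten; 148 pairs can be ranked in electronic energy, and in free energy the ranking is unchanged in 126, reversed in none and lost, as too close, in 22; this pair is one of the pairs counted for the class.

If a further pair from the class is to be judged, the difference in electronic energy serves as the estimate in free energy, to within 0.8 kcal/mol eight times out of ten; the ranking is kept in 126 of 148 ranked pairs; single reaction energies are shifted at least twice as much, 12.7 kcal/mol against 0.4 kcal/mol in the median; the 0.8 kcal/mol reflects how the differences scatter, not how accurate the harmonic treatment is.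

For this pair the rule is off by 1.1 kcal/mol, a miss outside the 0.8 kcal/mol that covers eight pairs in ten; the call is too close in electronic energy; in free energy the lower reaction energy belongs to the 3,5-difluorophenyl member.

How often such an estimate holds was counted on some computed cases of the class; for further cases it may hold less often.

With the geometries unchanged, a better level, ωB97M-V/def2-TZVP, gives electronic reaction energies of -49.4 kcal/mol for the 2-chlorophenyl member and -49.8 kcal/mol for the 3,5-difluorophenyl member.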